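`C/[N+:7]([CH2-:8])=[CH:1]/C.C[C:5](C)=[CH:2][N+](=O)[O-]`

Notes to self on this step. Two new bonds have to be made: C1-C5 and C8-C2. Nothing drawn breaks completely, but C1-N7 drops to a single bond and C5-C2 drops to a single bond. The whole step as drawn: `C/[N+:7]([CH2-:8])=[CH:1]/C.C[C:5](C)=[CH:2][N+](=O)[O-]>>C[N:7]1[CH2:8][C@@H:2]([N+](=O)[O-])[C:5](C)(C)[C@@H:1]1C`. The step drawn here, read from left to right, is a 1,3-dipolar cycloaddition of an azomethine ylide to an alkene.

Now the partners, atom by atom. In `C/[N+:7]([CH2-:8])=[CH:1]/C`, N7 carries the positive formal charge and a methyl group, and it is double-bonded to C1, which holds a methyl group of its own and one hydrogen. C8 is the methylene end, bonded to N7, with the negative formal charge. In `C[C:5](C)=[CH:2][N+](=O)[O-]`, C5 holds two methyl groups and is double-bonded to C2, and C2 holds the nitro group and one hydrogen. C1-C5 joins the carbon with one methyl group to the carbon with two, and C8-C2 joins the methylene end to the carbon with the nitro group.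

The product `C[N:7]1[CH2:8][C@@H:2]([N+](=O)[O-])[C:5](C)(C)[C@@H:1]1C` holds a five-membered ring. Going round it, the atoms are N7, C8, C2, C5 and C1, and C1 is bonded back to N7. In that ring, N7 holds its methyl group and no formal charge. At the transition state the reacting atoms form a ring of five atoms, and the transition state is endo, with the nitro group as the reference group.

Two conventions for these notes. Unless something else is named, an energy here is an electronic energy at B3LYP-D3(BJ)/def2-SVP in the gas phase and a barrier is counted from the complex of the two partners. By bond order is meant the Wiberg bond order in the IAO basis, by charge the IAO charge.

The path has a single stage. Where does the transition state lie? The transition state comes at 27% of the stretch of the path in which the bonds change. Look at C1-C5 and C8-C2: the point at 25% of the stretch of the path in which the bonds change has an electronic energy at B3LYP-D3(BJ)/def2-SVP in the gas phase of 2.3 kcal/mol above the complex of the two partners, with 2.36 Å for C1-C5 (bond order 0.29), 2.68 Å for C8-C2 (0.15).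

How high is the climb? The calculation gives a barrier of 2.3 kcal/mol at B3LYP-D3(BJ)/def2-SVP in the gas phase, in electronic energy, above the complex of the two partners. Beside it stands a barrier of 3.6 kcal/mol at ωB97M-V/def2-TZVP//B3LYP-D3(BJ)/def2-SVP in the gas phase, in electronic energy, above the complex of the two partners.

At the transition state, which of the two new bonds has come further? At the transition state, C8-C2 is less advanced than C1-C5. And how far have the bond changes come there overall? Judged by how far the bond changes have come at the transition state, 21% on average (under 40% early, over 60% late), the transition state is early; the per cent of the stretch says where it lies on the way, which is another measure.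

Do C1-C5 and C8-C2 change together or one after the other? Along the path C8-C2 lags behind C1-C5. C1-C5 is half changed at 41% of the stretch of the path in which the bonds change, and C8-C2 is half changed at 66% of that stretch.

Now C1-C5 and C8-C2 once more: the point at 74% of the stretch of the path in which the bonds change has an electronic energy at B3LYP-D3(BJ)/def2-SVP in the gas phase of 17.3 kcal/mol below the complex of the two partners, with 1.67 Å for C1-C5 (bond order 0.87), 2.11 Å for C8-C2 (0.60). At 74% of that stretch the path is not yet at its end: the energy there lies 32.5 kcal/mol above the minimum at the product end of the path. Over the whole step, the calculation has a -49.8 kcal/mol reaction energy at B3LYP-D3(BJ)/def2-SVP in the gas phase, in electronic energy, between the minima at the two ends of the path. For steps of this kind the more reliable ωB97M-V/def2-TZVP puts the reaction energy about 9 kcal/mol lower than B3LYP-D3(BJ)/def2-SVP does, which would make it about -59 kcal/mol for this step.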